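`CCC/[C:5](C)=[S+:3]/[O-:8].COC(=O)C[C:6]#[CH:9]`

At the transition state the bonds change in a ring of five atoms, C5, S3, O8, C9 and C6, and the reaction as drawn is `CCC/[C:5](C)=[S+:3]/[O-:8].COC(=O)C[C:6]#[CH:9]>>CCC[C@:5]1(C)[S:3][O:8][CH:9]=[C:6]1CC(=O)OC`. The first molecule is a sulfine: C5 is double-bonded to S3, S3 carries the positive charge, and its oxygen, O8, carries the negative one. C5 bears a methyl group and a propyl group. The second molecule is a terminal alkyne: C9 is the end carbon and bears a hydrogen, and C6 bears a methylene group attached to a methyl ester group. C5 bonds to C6, the substituted alkyne carbon, and O8 bonds to C9, the terminal one: two new bonds form. C5-S3 drops to a single bond, and C6-C9 goes from a triple bond to a double bond. The product is a neutral ring of five atoms. In it, C5 has four single bonds, to S3, C6 and its two alkyl groups, and C9 bears O8 and its hydrogen.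

36 reactions that we have computed ourselves make up a card (the numbers of one class's reactions, counted together) of this reaction's class: each is, as drawn, a 1,3-dipolar cycloaddition of a sulfine (a thiocarbonyl oxide) to an alkyne; these reactions all pair a thiocarbonyl S-oxide with a terminal alkyne; the card takes, of each reaction, the path that bonds the substituted carbon of the alkyne to the carbon end of the dipole. The setting: electronic energy, ωB97M-V/def2-TZVP//B3LYP-D3(BJ)/def2-SVP, the gas phase; a barrier is measured from the separated molecules. Half of the card's barriers lie under 22.4 kcal/mol, half over it; the middle eight tenths reach from 17.3 kcal/mol to 25.4 kcal/mol. As an estimate for a member left out, the median of the others has a mean absolute error of 3.2 kcal/mol; for 31% of the members it lies within two kcal/mol. The estimate for this reaction is 21.8 kcal/mol: the median of the members beside it. 25.5 kcal/mol is the barrier from this reaction's own calculation. Held against the range that eight in ten of the card's barriers fill, this barrier lies at its upper edge, within 0.1 kcal/mol of that end. The estimate is 3.7 kcal/mol too low; this miss is about as large as the card's mean error, 3.2 kcal/mol. At the saddle point, C5-C6 measures 2.26 Å to 2.40 Å in eight of ten of the card's reactions, 2.31 Å by the card's estimate and 2.33 Å in the calculation; O8-C9 measures 1.99 Å to 2.11 Å in eight of ten of the card's reactions, 2.05 Å by the card's estimate and 2.04 Å in the calculation.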